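The 1,3-dioxolan-2-yl member: `C[CH2:8][OH:1].FC(F)(F)[C:7](C1OCCO1)=[O:5]>>C[CH:8]=[O:1].FC(F)(F)[C@H:7](C1OCCO1)[OH:5]`. The 4-pyridyl member: `C[CH2:8][OH:1].FC(F)(F)[C:7](c1ccncc1)=[O:5]>>C[CH:8]=[O:1].FC(F)(F)[C@@H:7](c1ccncc1)[OH:5]`. The two reactions drawn here belong to one class: read from left to right, each is an uncatalysed transfer of two hydrogens from an alcohol to a carbonyl group.

Same in both: the alcohol is ethanol, `C[CH2:8][OH:1]`, with O1 as its hydroxyl oxygen, H1 on O1, and C8 as the carbon that bears O1 and H8. The other partner is a trifluoromethyl ketone in both, with C7 as the carbonyl carbon and O5 as the carbonyl oxygen. The bond changes are identical for the two members. H8 moves from C8 to C7: H8-C8 breaks and H8-C7 forms. H1 moves from O1 to O5: O1-H1 breaks and H1-O5 forms. C8-O1 rises to a double bond, and C7-O5 drops to a single bond.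

What differs is one group, and it sits directly on C7, the atom that takes up H8. In the 1,3-dioxolan-2-yl member this group is a saturated five-membered ring of two oxygens and three carbons, joined to C7 through the ring carbon between the two oxygens. In the 4-pyridyl member it is a six-membered ring of five carbons and one nitrogen, joined to C7 through the ring carbon opposite the nitrogen.

Products: ethanol ends as acetaldehyde, `C[CH:8]=[O:1]`, in both. The ketone ends as a secondary alcohol, `[OH:5][C@@H:7](C1OCCO1)C(F)(F)F` in the 1,3-dioxolan-2-yl member and `[OH:5][C@H:7](c1ccncc1)C(F)(F)F` in the 4-pyridyl member. There C7 is a stereocentre carrying the trifluoromethyl group, the member's ring, the former H8 and O5, with the former H1 on O5.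

One set of geometries, from B3LYP-D3(BJ)/def2-SVP, serves both kinds of energy, and the harmonic frequencies come from there too; gaps of 1.0 kcal/mol or less are left uncalled; every barrier below is computed at B3LYP-D3(BJ)/def2-SVP in the gas phase; both members' barriers are counted from the separated molecules; the zero-point-corrected energy is the electronic energy plus the zero-point energy of the harmonic vibrations.

The 1,3-dioxolan-2-yl member comes to a barrier of 10.0 kcal/mol in electronic energy, the 4-pyridyl member to one of 16.1 kcal/mol: the two lie 6.1 kcal/mol apart, and the 1,3-dioxolan-2-yl member has the lower barrier.

In the zero-point-corrected energy one finds a barrier of 7.3 kcal/mol for the 1,3-dioxolan-2-yl member and of 12.8 kcal/mol for the 4-pyridyl member: the 1,3-dioxolan-2-yl member has the lower one, by 5.5 kcal/mol.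

With the change of the kind of energy the 1,3-dioxolan-2-yl member's barrier moves by -2.7 kcal/mol and the 4-pyridyl member's by -3.3 kcal/mol; the gap, the 4-pyridyl member's barrier less the 1,3-dioxolan-2-yl member's, goes from +6.1 kcal/mol to +5.5 kcal/mol: a move of 0.6 kcal/mol.

For the 250 pairs counted in this class, which 226 reactions make up, barriers move by 2.5 kcal/mol in the median, gaps by 0.2 kcal/mol, each taken without its sign; in eight of ten pairs the gap moves by 0.3 kcal/mol at most; the order that is called in electronic energy, in 136 pairs, stands in the zero-point-corrected energy in 118, is turned round in none and is too close to call in 18; the count holds this pair too.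

If a further pair of this class is in question, carry the gap over from electronic energy to the zero-point-corrected energy unchanged and allow 0.3 kcal/mol, which covers eight cases of ten; a single barrier is another matter: its median move, 2.5 kcal/mol, is at least twice the gap's, 0.2 kcal/mol; the 0.3 kcal/mol comes from the spread of the gaps' moves and holds nothing of the error of the harmonic treatment.

For this pair the gap's move is 0.6 kcal/mol: beyond the 0.3 kcal/mol of eight in ten; and the order stands: the lower barrier is the 1,3-dioxolan-2-yl member's in electronic energy and in the zero-point-corrected energy.

How often such an estimate holds was counted on some computed cases of the class; for further cases it may hold less often.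

Outside that comparison, on the same geometries, the more reliable ωB97M-V/def2-TZVP gives electronic barriers of 20.1 kcal/mol for the 1,3-dioxolan-2-yl member and 25.0 kcal/mol for the 4-pyridyl member.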